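`C/[N:5]=[N+:2](\C)[N-:7]C(=O)C(F)(F)F.FC[C:8]#[CH:9]>>C[N:5]1[N:2](C)[N:7](C(=O)C(F)(F)F)[C:8](CF)=[CH:9]1`

`C/[N:5]=[N+:2](\C)[N-:7]C1CC1.FC[C:8]#[CH:9]>>C[N:5]1[N:2](C)[N:7](C2CC2)[C:8](CF)=[CH:9]1`

As drawn, from left to right, either reaction is a 1,3-dipolar cycloaddition of an azimine to an alkyne.

The single change between the two structures is the group on N7: a trifluoroacetyl group, bound through its carbonyl carbon, in the trifluoroacetyl member, and a cyclopropyl group, bound through a ring carbon, in the cyclopropyl member. The rest of the two drawings is identical. The azimine is a chain of three nitrogen atoms, N5, N2 and N7. N5 carries a methyl group and is joined to N2 by a double bond. N2 carries a second methyl group and the formal positive charge, and N7, joined to N2 by a single bond, carries the formal negative charge. The partner in both reactions is an alkyne with a triple bond between C8 and C9: C9 is the terminal carbon and bears a hydrogen, and C8 bears a fluoromethyl group. In both reactions two bonds form, N5-C9 and N7-C8, and no bond breaks as drawn. N5-N2 drops to a single bond, and C9-C8 drops to a double bond. The changed group thus sits directly on N7, an atom that gains a bond. Each product is a neutral five-membered ring of N5, N2, N7, C8 and C9, with methyl groups on N5 and N2, the fluoromethyl group on C8, a hydrogen on C9, and the member's own group on N7.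

All barriers here are electronic energies from one level, B3LYP-D3(BJ)/def2-SVP; a barrier means, for both members, the height above the separated molecules; which barrier is the lower is said only for gaps over 1.0 kcal/mol; both media use one set of geometries, optimised in the gas phase.

In the gas phase one finds a barrier of 4.2 kcal/mol for the trifluoroacetyl member and of 8.1 kcal/mol for the cyclopropyl member; the trifluoroacetyl member's is the lower by 3.9 kcal/mol.

In a conductor-like polarizable continuum model of acetonitrile, the trifluoroacetyl member has a barrier of 10.1 kcal/mol and the cyclopropyl member one of 11.6 kcal/mol; the trifluoroacetyl member's is the lower by 1.5 kcal/mol.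

Going from the gas phase to the conductor-like model of acetonitrile, the barrier of the trifluoroacetyl member moves by +5.9 kcal/mol, that of the cyclopropyl member by +3.5 kcal/mol; the cyclopropyl member's barrier less the trifluoroacetyl member's makes a gap of +3.9 kcal/mol before the change and of +1.5 kcal/mol after, a move of 2.4 kcal/mol.

Taking the counted pairs of the class together, 354 pairs of 297 reactions, a barrier's move has a median size of 3.7 kcal/mol, a gap's move one of 1.1 kcal/mol, and eight of ten gaps move by no more than 2.1 kcal/mol; the order that is called in the gas phase, in 213 pairs, stands in the conductor-like model of acetonitrile in 173, is turned round in 2 and is too close to call in 38; the class's count takes in this pair too.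

If a further pair of this class is in question, the gap in the gas phase stands for the gap in the conductor-like model of acetonitrile, give or take 2.1 kcal/mol in eight cases of ten; the barriers themselves move at least twice as far: 3.7 kcal/mol in the median against 1.1 kcal/mol; none of these numbers says how accurate the continuum model is.

This pair's gap moves by 2.4 kcal/mol, beyond the allowance of 2.1 kcal/mol; the trifluoroacetyl member has the lower barrier in the gas phase and in the conductor-like model of acetonitrile alike: the order holds.

How often such an estimate holds was counted on some computed cases of the class; for further cases it may hold less often.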